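`C[C:4]1(C)[CH:9]=[CH:2][C:7](c2ccc(F)cc2)=[CH:1][S:3]1`

What sits on the page? Two methyl groups sit on C4, the saturated ring carbon, and S3 is its neighbour in the ring. On the other side of S3 stands C1, which carries one hydrogen, and C7 next to C1 bears the fluorophenyl group. C9 and C2 complete the six-membered ring, each with one hydrogen. The step as drawn: `C[C:4]1(C)[CH:9]=[CH:2][C:7](c2ccc(F)cc2)=[CH:1][S:3]1>>C[C:4](C)=[CH:9]/[CH:2]=[C:7](/c1ccc(F)cc1)[CH:1]=[S:3]`. The step drawn here, read from left to right, is a six-electron ring opening of a 2H-thiopyran, in which the bond from sulfur to the saturated ring carbon breaks, to an open-chain thiocarbonyl compound with a cis middle double bond.

Which bonds have to change? Read off the drawing, S3-C4 breaks. S3-C1, C4-C9 and C2-C7 each rise to a double bond, and C9-C2 and C7-C1 each drop to a single bond. The fluorophenyl group stays on C7 on both sides, and both methyl groups stay on C4.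

What could the structures alone suggest? The forecaster reasoned that a thiocarbonyl group would hold a weak pi bond, so the open chain should lie above the ring. The forecaster expected a late transition state for such an uphill step, with S3-C4 already stretched. The forecaster reasoned that the two methyl groups on C4 would weaken S3-C4 and lower the barrier, but that the weak thiocarbonyl end would oppose it. That balance should fix the height of the barrier. The forecaster pictured one cyclic transition state and expected a single smooth stage with no intermediate on the way.

Now to the path itself. The level is B3LYP-D3(BJ)/def2-SVP in the gas phase, the energies are given in electronic energy and a barrier is counted from the minimum at the reactant end of the path, unless something else is named. Bond orders are Wiberg bond orders in the IAO basis.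

Start with the bond that has to go. How much of S3-C4 is left on the climb? The point at 49% of the stretch of the path in which the bonds change has an electronic energy at B3LYP-D3(BJ)/def2-SVP in the gas phase of 21.7 kcal/mol above the minimum at the reactant end of the path, with 2.45 Å for S3-C4 (bond order 0.54). And how soon does S3-C4 get through its change? S3-C4 has made half of its change by 52% of the stretch of the path in which the bonds change.

Where does the transition state lie? 72% of that stretch lies before the transition state. The blind forecast that the transition state would be late holds: judged by how far the bond change has come at the transition state, 76% (under 40% early, over 60% late), the transition state is late; the per cent of the stretch says where it lies on the way, which is another measure.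

And what of S3-C4 just past that spot? The point at 75% of the stretch of the path in which the bonds change has an electronic energy at B3LYP-D3(BJ)/def2-SVP in the gas phase of 23.8 kcal/mol above the minimum at the reactant end of the path, with 2.70 Å for S3-C4 (bond order 0.23). From the point at 75% of that stretch the energy has 4.3 kcal/mol yet to fall to the minimum at the product end of the path. The calculation gives a 19.5 kcal/mol reaction energy between the minima at the two ends of the path, in electronic energy at B3LYP-D3(BJ)/def2-SVP in the gas phase.

How high, then, is the climb from the ring? It comes out as a barrier that comes to 32.0 kcal/mol above the minimum at the reactant end of the path, in electronic energy at ωB97M-V/def2-TZVP//B3LYP-D3(BJ)/def2-SVP in the gas phase, beside a barrier that comes to 23.8 kcal/mol above the minimum at the reactant end of the path, in electronic energy at B3LYP-D3(BJ)/def2-SVP in the gas phase. The blind forecast of 28.0 kcal/mol for the barrier in electronic energy above the minimum at the reactant end of the path at B3LYP-D3(BJ)/def2-SVP in the gas phase came out 4.2 kcal/mol too high.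

In how many stages do the bonds change along the path? The blind forecast that the path would run in one stage holds: along the path the bonds change in one stage.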